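`O=[C:9]1[O:3][CH2:1][CH:6]=[CH:5][C@@H:4]1C1CCCC1`

C4-C9 and C1-O3 are the two bonds to break in `O=[C:9]1[O:3][CH2:1][CH:6]=[CH:5][C@@H:4]1C1CCCC1>>O=[C:9]=[O:3].C1CCC(/[CH:4]=[CH:5]/[CH:6]=[CH2:1])C1`.

The step drawn here, read from left to right, is a retro-hetero-Diels-Alder loss of carbon dioxide from a 3,6-dihydro-2-pyranone to a diene.

Left side: one molecule, a six-membered cyclic ester with a cyclopentyl group on the ring. Right side: two molecules, carbon dioxide and an open-chain diene that carries the cyclopentyl group at one end. Going round the ester ring, the atoms run C9, O3, C1, C6, C5, C4 and back to C9, with C9 as the carbonyl carbon. No atom pair on the product side is newly joined: every bond there links atoms that were already bonded in the ester. C9 departs with its carbonyl oxygen and with O3, and O3-C9 rises to a double bond. In the carbon chain, C4-C5 rises to a double bond, C6-C1 rises to a double bond, and C5-C6 drops to a single bond. C1 begins as the methylene attached to O3 and ends as the methylene end of the diene. C4 carries the cyclopentyl group and one hydrogen and is a stereocentre as drawn; in the diene it is a double-bond carbon, and that stereocentre is gone. The C4-C5 double bond is drawn trans, with the cyclopentyl group and C6 on opposite sides.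

Each reaction energy is the difference between the separate, relaxed molecules of the two sides: what the product side has, less what the reactant side has; in this class one molecule becomes two; energies, geometries and harmonic frequencies alike come from B3LYP-D3(BJ)/def2-SVP, gas phase; each species counts as an ideal gas at 1 atm, 298.15 K. For this step the calculation gives a reaction energy of -0.3 kcal/mol in electronic energy and of -16.9 kcal/mol in free energy: its correction is -16.6 kcal/mol. One molecule ends as two, so vibration has turned into free motion: the entropy term alone comes to -13.9 kcal/mol; zero-point energy and thermal enthalpy make up the other -2.7 kcal/mol of the correction. Taking every class together, over 8,144 computed steps in which one molecule becomes two, none larger than 24 non-hydrogen atoms, the correction has a median of -15.1 kcal/mol, and four in five lie between -17.1 kcal/mol and -13.3 kcal/mol; a step of an unknown class can go by this: take 15.1 kcal/mol off its electronic reaction energy, give or take 2.0 kcal/mol. That margin comes from the steps counted, most of which lose a small molecule, and does not hold for every class: many steps that split a molecule take off about 18 kcal/mol. -14.5 kcal/mol is the median correction of 492 counted steps of this one class; four in five of them lie from -15.2 kcal/mol to -13.7 kcal/mol; this step's own correction lies under that range. On a further step of the class the estimate of the reaction energy in free energy is its electronic reaction energy less 14.5 kcal/mol, give or take 0.8 kcal/mol (how far that range reaches from its median); such a margin covers the correction alone and says nothing of how accurate either reaction energy is. Here the rule by the count of molecules yields -15.4 kcal/mol and the calculation -16.9 kcal/mol: a gap of 1.5 kcal/mol, inside that rule's margin of 2.0 kcal/mol. The class's rule, worked likewise: -0.3 kcal/mol less 14.5 kcal/mol gives -14.8 kcal/mol, 2.1 kcal/mol from the computed -16.9 kcal/mol, outside the class's margin of 0.8 kcal/mol; on this step the rule by the count of molecules is the closer of the two.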